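The bonds to be made in `Clc1cccc([C:9]#[N+:7][O-:8])c1.COC[C:4]#[CH:5]>>COC[c:4]1[o:8][n:7][c:9](-c2cccc(Cl)c2)[cH:5]1` are C9-C5 and O8-C4. No bond is drawn as breaking. The two reactants deserve a careful look before any energy enters. In `Clc1cccc([C:9]#[N+:7][O-:8])c1`, C9 carries the chlorinated benzene ring and is triply bonded to N7; N7 bears a formal positive charge and is joined to O8, which bears a formal negative charge. C9 and O8 are the two ends of this three-atom unit. In `COC[C:4]#[CH:5]`, C4 and C5 are triply bonded to each other; C4 carries the methoxymethyl group and C5 carries a hydrogen. Each end of the three-atom unit has to find a partner among C4 and C5, and two pairings exist.

The substituted carbon at oxygen path pairs O8 with C4 and C9 with C5, as drawn above, and ends at `COCc1cc(-c2cccc(Cl)c2)no1`. The substituted carbon at carbon path is the other pairing, `Clc1cccc([C:9]#[N+:7][O-:8])c1.COC[C:4]#[CH:5]>>COC[c:4]1[c:9](-c2cccc(Cl)c2)[n:7][o:8][cH:5]1`, and ends at `COC[c:4]1[cH:5][o:8][n:7][c:9]1-c1cccc(Cl)c1`. Its new bonds are C9-C4 and O8-C5. Both products contain a five-membered ring built from C4, C5, C9, N7 and O8. They differ in the neighbours of the carbon bearing the methoxymethyl group: O8 in one product, C9 in the other. On either path, C9-N7 and C5-C4 are drawn as triple bonds in the reactants and as ring bonds in the products.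

The fork leaves three questions open. What does each transition state look like? What barrier does each pairing have? And what sets the two transition states apart?

On both paths the reacting atoms form a ring of five atoms at the transition state. The next matter is how far each new bond stands at that point, and the terms need fixing. The charges are IAO charges and the bond orders are of Wiberg's kind, in the IAO basis, at B3LYP-D3(BJ)/def2-SVP. Consider the pairing of O8 with C4. C9-C5 stands at 22% of its change in bond order at the transition state of the substituted carbon at oxygen path. O8-C4 stands at 15% of its change in bond order. The rival pairing now faces the same question for its own two bonds. C9-C4 stands at 21% of its change in bond order at the transition state of the substituted carbon at carbon path, and O8-C5 stands at 19% of its change in bond order. On the position of these saddle points along the reaction, the transition state is early in both paths.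

The energies come next. Unless the sentence names something else, read every energy as electronic energy at ωB97M-V/def2-TZVP on geometries from B3LYP-D3(BJ)/def2-SVP in the gas phase and every barrier as measured from the separated molecules. How high is each barrier? Going from the substituted carbon at oxygen path to the substituted carbon at carbon path raises the barrier in electronic energy above the separated molecules at ωB97M-V/def2-TZVP//B3LYP-D3(BJ)/def2-SVP in the gas phase by 1.1 kcal/mol, from 12.9 kcal/mol to 14.0 kcal/mol. Between the two pairings, the substituted carbon at oxygen path is favoured over the substituted carbon at carbon path, of the paths computed.

What, then, separates the two transition states? Start with the reactant that carries the chlorine: the two paths are about the same in the charge on C9 and the charge on O8, all at the transition state. The attention turns to C4 and C5, the atoms at which the pairings differ. One transition state carries a charge of -0.25 e on C5 at the transition state of the substituted carbon at oxygen path, beside a charge of 0.00 e on C4. The other carries a charge of -0.17 e on C5 at the transition state of the substituted carbon at carbon path, beside a charge of -0.10 e on C4. On the balance of the new bonds in this second transition state, at the transition state of the substituted carbon at carbon path, C9-C4 and O8-C5 are about equally far along.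

The two products remain to be compared: the reaction energy in electronic energy between the separate, relaxed molecules of the two sides at ωB97M-V/def2-TZVP//B3LYP-D3(BJ)/def2-SVP in the gas phase on the substituted carbon at oxygen path, -86.7 kcal/mol, and that on the substituted carbon at carbon path, -85.8 kcal/mol, are about the same. A final comparison returns to the barriers: the barrier in electronic energy above the separated molecules at B3LYP-D3(BJ)/def2-SVP in the gas phase on the substituted carbon at oxygen path, 8.7 kcal/mol, and that on the substituted carbon at carbon path, 9.7 kcal/mol, are about the same.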